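What the forecaster could see in this case were the structures, the bonds that change, the level, the medium and what was asked; what it could not see was any number of the calculation. The reaction as drawn is `c1ccc([C:8]#[N+:5][S-:4])cc1.COC[C:3](C)=[CH2:9]>>COC[C@@:3]1(C)[S:4][N:5]=[C:8](c2ccccc2)[CH2:9]1`. The step drawn here, read from left to right, is a 1,3-dipolar cycloaddition of a nitrile sulfide to an alkene. Partner A is `[S-:4][N+:5]#[C:8]c1ccccc1`, which bears S4, N5 and C8, and partner B is `[CH2:9]=[C:3](C)COC`, which bears C3 and C9. In partner A the phenyl ring stands on C8, and the chain runs from C8 through N5 to S4. In partner B the terminal carbon C9 is a methylene end, while C3 carries a methyl group and a methoxymethyl group. Two bonds form, C8-C9 and S4-C3. The product is a five-membered ring.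

From the structures, the forecaster reasoned that a nitrile sulfide was a reactive dipole with a small frontier-orbital gap toward simple alkenes. It expected the substitution at C3 to add some cost, and it judged that the alkene was neither strongly activated nor conjugated. The forecaster inferred one figure for the barrier from these points. The forecaster pictured C8-C9 forming at the open terminal carbon C9. It expected S4-C3 to be the longer bond in the product and to form at the substituted carbon C3. The forecaster judged that both distances at the transition state would stand stretched relative to their final lengths. The forecaster reasoned that forming two sigma bonds and a ring from a high-energy dipole would release a great deal of energy, so the transition state should lie early on the path.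

The geometry comes next. The optimised transition state has a single imaginary frequency of 325i cm-1. Of the stretching of the two forming bonds in the imaginary mode, C8-C9 makes up 75%; of the stretching of the two forming bonds in the imaginary mode, S4-C3 makes up 25%. For the carbon-carbon bond, the cycloadduct has C8-C9 measuring 1.52 Å at the product end of the path. The saddle point has C8-C9 measuring 2.24 Å at the transition state, and the forecast of 2.25 Å for C8-C9 was 0.01 Å too long, which counts as a hit. The sulfur end of the dipole comes next: the ring in the cycloadduct contains S4-C3 measuring 1.88 Å at the product end of the path, and the saddle point contains S4-C3 measuring 2.82 Å at the transition state. The forecast of 2.60 Å for S4-C3 was 0.22 Å too short.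

The energies of the step can now be taken up. Throughout, the level is ωB97M-V/def2-TZVP//B3LYP-D3(BJ)/def2-SVP in the gas phase, the energies are given in electronic energy and a barrier is counted from the separated molecules, unless something else is named. The functional used for the geometries yields a barrier of 5.4 kcal/mol at B3LYP-D3(BJ)/def2-SVP in the gas phase, in electronic energy, above the separated molecules. The calculation then arrives at a barrier of 10.4 kcal/mol at ωB97M-V/def2-TZVP//B3LYP-D3(BJ)/def2-SVP in the gas phase, in electronic energy, above the separated molecules. The blind forecast of 13.0 kcal/mol for the barrier in electronic energy above the separated molecules at ωB97M-V/def2-TZVP//B3LYP-D3(BJ)/def2-SVP in the gas phase was 2.6 kcal/mol too high. Across the whole step stands a -53.2 kcal/mol reaction energy at ωB97M-V/def2-TZVP//B3LYP-D3(BJ)/def2-SVP in the gas phase, in electronic energy, between the separate, relaxed molecules of the two sides.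

The saddle point can also be viewed through its two partners. Here the electronic distortion energy of partner A at B3LYP-D3(BJ)/def2-SVP in the gas phase, 14.4 kcal/mol, is larger than that of partner B, 6.5 kcal/mol. Between the partners the calculation finds an electronic interaction energy of -15.4 kcal/mol between the two distorted partners at the transition state at B3LYP-D3(BJ)/def2-SVP in the gas phase.

What remains is the electronic description of the saddle point. In what follows, by bond order is meant the Wiberg bond order in the IAO basis, by charge the IAO charge, at B3LYP-D3(BJ)/def2-SVP. The two forming bonds stand at a bond order of 0.29 for C8-C9 at the transition state and a bond order of 0.21 for S4-C3. The two multiple bonds appear at a bond order of 2.12 for C8-N5 and a bond order of 1.62 for C9-C3. The sulfur terminus goes from S4 with a charge of -0.10 e at the reactant end of the path to S4 with a charge of 0.01 e at the transition state, and the partners carry a net charge of 0.00 e on partner A at the transition state and a net charge of 0.00 e on partner B at the transition state. C8-C9 has covered 29% of the way to its product bond order at the transition state, and S4-C3 has covered 23% of the way to its product bond order. The two forming bonds have made 26% of their change in bond order on average, and the calculation assigns a synchronicity of 0.89 at the transition state. Along the path the bonds change in one stage. As to the position of the saddle point on the path, the blind forecast that the transition state would be early holds: this is an early transition state.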